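`F[C@@:3]1(CC2CCCC2)[N:5]=[N:7]1`

The bonds at stake are C3-N5 and C3-N7, in the reaction `F[C@@:3]1(CC2CCCC2)[N:5]=[N:7]1>>F[C:3]CC1CCCC1.[N:5]#[N:7]`. As drawn, from left to right, this step is a loss of dinitrogen from a diazirine to a carbene. The reactant `F[C:3]1(CC2CCCC2)[N:5]=[N:7]1` holds a three-membered ring of one carbon atom and two nitrogen atoms, with a double bond between the two nitrogen atoms. The ring carbon is C3, and the nitrogen atoms are N5 and N7. C3 bears a fluorine atom and a methylene group, and that methylene group carries a cyclopentane ring. N5 is bonded to C3 and N7, and N7 to C3 and N5; neither nitrogen bears a substituent. C3 has a stereo mark in the drawing of the reactant. The product side holds two separate molecules. In the carbene `F[C:3]CC1CCCC1`, C3 has two bonds, one to the fluorine atom and one to the methylene carbon, and the drawing gives it no stereo mark. The second product, `[N:5]#[N:7]`, is dinitrogen, with N5 and N7 joined by a triple bond. C3-N5 and C3-N7 break, and no bond forms between atoms that were unbonded in the reactant. N5-N7 is drawn double on the left and triple on the right. No formal charge is drawn on either side.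

Each reaction energy is taken between the separate, relaxed molecules of the two sides; the energies are electronic, in the gas phase; one set of geometries, optimised at B3LYP-D3(BJ)/def2-SVP, serves both levels. For this step the calculation gives a reaction energy of 11.7 kcal/mol at B3LYP/def2-SVP and of 14.3 kcal/mol at B3LYP-D3(BJ)/def2-SVP: the reaction energy shifts by +2.6 kcal/mol. Among the 107 steps counted for this class, shifts run from +2.5 kcal/mol to +4.5 kcal/mol in eight cases of ten, with a median of +3.3 kcal/mol; this step is among those counted and lies inside that span. For a further step of this class, the reaction energy at B3LYP-D3(BJ)/def2-SVP is estimated as the one at B3LYP/def2-SVP plus 3.3 kcal/mol, give or take 1.2 kcal/mol, that span's farthest reach from its median; such a margin covers the move from one level to the other and says nothing of the error left at the second. This step by the rule: 11.7 kcal/mol plus 3.3 kcal/mol comes to 15.0 kcal/mol; the value computed at B3LYP-D3(BJ)/def2-SVP is 14.3 kcal/mol, a gap of 0.7 kcal/mol, inside the margin. This step's reaction energy is better taken from ωB97M-V/def2-TZVP, which on the same geometries gives +7.9 kcal/mol.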